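`O=C(C(F)(F)F)[C@@H:8]1[CH2:9][C@@H:11]2[CH:6]=[CH:7][C@H:10]1[CH:3]=[CH:2]2>>O=C(C(F)(F)F)[CH:8]=[CH2:9].[cH:11]1[cH:6][cH:7][cH:10][cH:3][cH:2]1`

`Clc1cccc([C@H:8]2[CH2:9][C@H:11]3[CH:6]=[CH:7][C@@H:10]2[CH:3]=[CH:2]3)c1>>Clc1cccc([CH:8]=[CH2:9])c1.[cH:11]1[cH:6][cH:7][cH:10][cH:3][cH:2]1`

Taken from left to right as drawn, each of the two reactions is a retro-Diels-Alder loss of an alkene from a bicyclooctadiene to an arene.

The trifluoroacetyl member carries a trifluoroacetyl group on C8 and the 3-chlorophenyl member carries a 3-chlorophenyl group there; that is the single change between the two. On the left of each arrow stands one molecule, the bicyclooctadiene. Its bridgehead carbons are C10 and C11, and three bridges join them: the drawn double bonds C6-C7 and C3-C2, and the saturated pair C8-C9, with C8 bonded to C10 and the methylene carbon C9 bonded to C11. On the right of each arrow stand two molecules: benzene, built from C11, C6, C7, C10, C3 and C2, and an alkene made of C8 and C9.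

The same bonds change in both reactions. C11-C9 and C10-C8 break. No bond forms between atoms that were apart on the left. C8-C9 rises to a double bond. C11-C6, C11-C2, C7-C10 and C10-C3 gain double-bond character, and C6-C7 and C3-C2, double as drawn on the left, are ring bonds of benzene on the right.

The varied group sits directly on C8, an atom whose bond to C10 is gone on the right. There it stays on C8, now a carbon of the double bond, with C9 as the bare methylene end. In the trifluoroacetyl member the carbonyl carbon of the group is bonded to C8, and the three fluorines sit on the next carbon along. In the 3-chlorophenyl member a ring carbon is bonded to C8, and the chlorine stands meta to that carbon.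

The four reaction energies are computed at B3LYP-D3(BJ)/def2-SVP for the gas phase; the four numbers rest on the structures optimised at B3LYP-D3(BJ)/def2-SVP, on which the harmonic frequencies are computed at the same level; a reaction energy is, for both members, the difference between the separate, relaxed molecules of the two sides, left-hand side subtracted from right-hand side; lower means further towards the negative; at 1.0 kcal/mol or less apart, two reaction energies are too close to call; each free energy is that of ideal gases at 1 atm and 298.15 K; two product molecules have more free motion than the one reactant had, and only the free energy counts that gain of entropy.

The trifluoroacetyl member's reaction energy in electronic energy amounts to -5.1 kcal/mol, the 3-chlorophenyl member's to -8.4 kcal/mol: a difference of 3.3 kcal/mol, and the 3-chlorophenyl member lies lower.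

In free energy the trifluoroacetyl member shows a reaction energy of -21.3 kcal/mol, the 3-chlorophenyl member one of -24.5 kcal/mol; the two differ by 3.2 kcal/mol, with the 3-chlorophenyl member the lower.

The difference, the 3-chlorophenyl member's reaction energy less the trifluoroacetyl member's, is what a formal exchange would cost or give: the 3-chlorophenyl member's reaction forwards together with the trifluoroacetyl member's backwards.

The shifts from electronic energy to free energy are -16.2 kcal/mol (the trifluoroacetyl member) and -16.1 kcal/mol (the 3-chlorophenyl member); the difference was -3.3 kcal/mol and becomes -3.2 kcal/mol: a change of 0.1 kcal/mol.

For 74 counted pairs from 79 reactions of the class, a pair's difference changes by a median of 0.2 kcal/mol, against 16.3 kcal/mol for a reaction energy alone, both as sizes; in eight pairs out of ten the change is 0.7 kcal/mol or less; a lower member is named in electronic energy in 34 pairs; in free energy that member stays lower in 32, gives way in none, and the call is too close in 2; this pair was itself counted for the class.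

If a pair is a new one of this class, the difference in free energy can be put equal to the one in electronic energy, a rule that is off by 0.7 kcal/mol or less eight times out of ten; the lower member stays the lower in 32 of 34 pairs that can be ranked; for a single reaction energy the median shift is 16.3 kcal/mol: at least twice a difference's 0.2 kcal/mol; the accuracy of the harmonic treatment is not what these counts test.

Held against that rule, this pair's difference changes by 0.1 kcal/mol, within the rule's 0.7 kcal/mol; the ranking is the same both times: the 3-chlorophenyl member lies lower in electronic energy and in free energy.

How often such an estimate holds was counted on some computed cases of the class; for further cases it may hold less often.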